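This discussion takes up one pair of reactions: `[CH2:6]=[O+:2][O-:9].C[C:3](c1ccccc1)=[CH2:7]>>C[C@:3]1(c2ccccc2)[O:9][O:2][CH2:6][CH2:7]1` and `[CH2:6]=[O+:2][O-:9].CC(C)[C:3](C)=[CH2:7]>>CC(C)[C@:3]1(C)[O:9][O:2][CH2:6][CH2:7]1`. The two reactions shown share their class: either one, taken from left to right as drawn, is a 1,3-dipolar cycloaddition of a carbonyl oxide to an alkene.

The left-hand side of the phenyl member and of the isopropyl member holds one and the same carbonyl oxide: C6 carries a double bond to O2, the middle oxygen with the formal positive charge, and O9 is the end oxygen with the formal negative charge. Beside it stands an alkene in which C7 is a methylene end, doubly bonded to C3, and C3 carries a methyl group and the group that varies. The right-hand side of each reaction is one neutral molecule with a five-membered ring, whose ring atoms are C3, O9, O2, C6 and C7. Two bonds form: C6-C7 and O9-C3. C6-O2 drops to a single bond, C7-C3 drops to a single bond, and the formal charges are gone. The changed group is phenyl in the phenyl member and isopropyl in the isopropyl member. On the left-hand side it sits directly on C3, an alkene carbon whose bonds change. On the right-hand side it sits on that same atom, now a ring carbon bonded to O9 and C7.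

A difference of 1.0 kcal/mol or less is too close to call; above that, the lower reaction energy is the more negative or less positive one; only the medium changes; the reaction energies stay electronic and at B3LYP-D3(BJ)/def2-SVP; either member's reaction energy is a difference between the separate, relaxed molecules of the two sides: right-hand side less left-hand side; the structures of reactants and products were optimised once, in the gas phase, and both media use them. Taken in the gas phase, the reaction energy is -67.8 kcal/mol in the phenyl member's case and -70.2 kcal/mol in the isopropyl member's: the isopropyl member is lower in reaction energy by 2.4 kcal/mol. The phenyl member has a reaction energy of -63.1 kcal/mol in a conductor-like polarizable continuum model of acetonitrile, the isopropyl member one of -65.9 kcal/mol; the isopropyl member's reaction energy is the lower of the two, by 2.8 kcal/mol. On paper, the isopropyl member's reaction forwards and the phenyl member's backwards add up to an exchange, whose energy is the isopropyl member's reaction energy less the phenyl member's. The step from the gas phase to the conductor-like model of acetonitrile changes the reaction energy of the phenyl member by +4.7 kcal/mol and that of the isopropyl member by +4.3 kcal/mol; the difference reads -2.4 kcal/mol in the gas phase and -2.8 kcal/mol in the conductor-like model of acetonitrile and so changes by 0.4 kcal/mol. For this class the count runs over 196 pairs, which draw on 175 reactions: one reaction energy shifts by 4.6 kcal/mol and a pair's difference by 0.6 kcal/mol (median sizes); in eight pairs out of ten the difference changes by 1.1 kcal/mol at most; of 136 pairs with a lower member in the gas phase, that member is still the lower in the conductor-like model of acetonitrile in 127, the other one in none, and the call is too close in 9; that count includes this pair. Looking ahead to the next pair of this class, no correction is applied: the difference in the gas phase is taken over in the conductor-like model of acetonitrile, and eight times out of ten that misses by 1.1 kcal/mol or less; in 127 of the 136 ranked pairs the lower member stays the same; for a single reaction energy the median shift is 4.6 kcal/mol, two times the difference's 0.6 kcal/mol or more; the 1.1 kcal/mol reflects how the differences scatter, not how accurate the continuum model is. For this pair the rule is off by 0.4 kcal/mol, a miss within the 1.1 kcal/mol that covers eight pairs in ten; in the gas phase as in the conductor-like model of acetonitrile, the lower reaction energy belongs to the isopropyl member.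

How often such an estimate holds was counted on some computed cases of the class; for further cases it may hold less often.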